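`N[c:4]1[o:2][n:7][cH:9][cH:8]1`

Five atoms carry every change in this step: O2, N7, C9, C8 and C4. In `N[c:4]1[o:2][n:7][cH:9][cH:8]1` they are joined in that order, with C4 bonded back to O2, and C4 also bears the amino group. At the saddle point the reacting atoms form a ring of five atoms.

What has to happen for the molecule to fall into two parts? The whole step is `N[c:4]1[o:2][n:7][cH:9][cH:8]1>>[N+:7]([O-:2])#[CH:9].N[C:4]#[CH:8]`. C8-C9 breaks and C4-O2 breaks. These are the two links between the three-atom unit O2, N7, C9 and the two-atom unit C4, C8, so cutting them leaves two molecules.

What do the fragments look like as drawn? One is `[CH:9]#[N+:7][O-:2]`, in which N7 carries a formal positive charge and O2 a formal negative one, and C9 is drawn with a triple bond to N7. The other is `[CH:8]#[C:4]N`, in which C4 keeps its amino group and is drawn with a triple bond to C8.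

Where were the structures found? The saddle point and the minima on both sides of it were optimised at B3LYP-D3(BJ)/def2-SVP in the gas phase. Every other level enters as a single point on those same geometries.

Three things are open. How high is the barrier at the level of the geometries? What do the other levels give for it? By how much does each of them move the number?

A convention comes before the energies: unless something else is named, an energy here is an electronic energy at B3LYP-D3(BJ)/def2-SVP in the gas phase, and a barrier is counted from the minimum at the reactant end of the path.

How high is the climb out of the reactant minimum? The calculation gives a 97.7 kcal/mol barrier in electronic energy above the minimum at the reactant end of the path at B3LYP-D3(BJ)/def2-SVP in the gas phase.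

What is obtained once the dispersion term is left off? The calculation then gives a 97.7 kcal/mol barrier in electronic energy above the minimum at the reactant end of the path at B3LYP/def2-SVP//B3LYP-D3(BJ)/def2-SVP in the gas phase.

What do the two remaining levels give? For one of them the calculation gives a 103.6 kcal/mol barrier in electronic energy above the minimum at the reactant end of the path at M06-2X/def2-TZVP//B3LYP-D3(BJ)/def2-SVP in the gas phase. For the other it gives a 106.1 kcal/mol barrier in electronic energy above the minimum at the reactant end of the path at ωB97M-V/def2-TZVP//B3LYP-D3(BJ)/def2-SVP in the gas phase.

How do the two ends of the path stand against each other? At the level of the geometries the calculation gives an 82.0 kcal/mol reaction energy in electronic energy between the minima at the two ends of the path at B3LYP-D3(BJ)/def2-SVP in the gas phase. The single points give an 80.3 kcal/mol reaction energy in electronic energy between the minima at the two ends of the path at B3LYP/def2-SVP//B3LYP-D3(BJ)/def2-SVP in the gas phase, then an 82.8 kcal/mol reaction energy in electronic energy between the minima at the two ends of the path at M06-2X/def2-TZVP//B3LYP-D3(BJ)/def2-SVP in the gas phase. The remaining level yields an 86.6 kcal/mol reaction energy in electronic energy between the minima at the two ends of the path at ωB97M-V/def2-TZVP//B3LYP-D3(BJ)/def2-SVP in the gas phase.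

Now the shifts of the barrier, with the levels in the same order. According to the calculation, going from B3LYP-D3(BJ)/def2-SVP to B3LYP/def2-SVP//B3LYP-D3(BJ)/def2-SVP, in electronic energy in the gas phase, moves the barrier, counted from the minimum at the reactant end of the path, by 0.0 kcal/mol, which counts as about the same. Next, going from B3LYP-D3(BJ)/def2-SVP to M06-2X/def2-TZVP//B3LYP-D3(BJ)/def2-SVP, in electronic energy in the gas phase, raises the barrier, counted from the minimum at the reactant end of the path, by 5.9 kcal/mol. Finally, going from B3LYP-D3(BJ)/def2-SVP to ωB97M-V/def2-TZVP//B3LYP-D3(BJ)/def2-SVP, in electronic energy in the gas phase, raises the barrier, counted from the minimum at the reactant end of the path, by 8.3 kcal/mol.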